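Let us start with what is on the board. The reactant is `[H]/[N:7]=[C:9](\C)[O:5][C:1](N)=O`. C9 carries a methyl group, the imine nitrogen N7 with its one hydrogen, and the oxygen O5. O5 is the bridge to C1, and C1 bears an amino group and its own carbonyl oxygen. The product is `C[C:9]([NH:7][C:1](N)=O)=[O:5]`: the same carbamoyl carbon now sits on nitrogen.

So the bookkeeping is short. C1-N7 forms. C1-O5 breaks. C9-O5 rises to a double bond, and C9-N7 drops to a single bond. N7, C9, O5 and C1 follow one another in a chain, so the reacting atoms close a ring of four atoms at the transition state.

What would one say with only these drawings in hand? The forecaster reasoned that the lone pair on N7 attacks C1 as a nucleophile. It expected the new bond to nitrogen to develop ahead of the loss of the bond to oxygen. The forecaster pictured an addition phase and then an elimination phase, so it expected a path in two stages. The forecaster thought that the small ring would make the two bond changes overlap, and that the transition state should therefore be central. The forecaster argued that the small ring, the awkward line of attack and the amino group on C1 should all add to the cost of the step.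

Now we walk the path, and we need our conventions. For everything that comes, energies are given in electronic energy at B3LYP-D3(BJ)/def2-SVP in the gas phase, unless something else is named, and a barrier is counted from the minimum at the reactant end of the path. For the bonds, by bond order is meant the Wiberg bond order in the IAO basis, by charge the IAO charge.

Where is the top? The calculation gives a barrier of 32.5 kcal/mol in electronic energy above the minimum at the reactant end of the path at B3LYP-D3(BJ)/def2-SVP in the gas phase. Beside it, on the same geometry, stands a barrier of 31.9 kcal/mol in electronic energy above the minimum at the reactant end of the path at ωB97M-V/def2-TZVP//B3LYP-D3(BJ)/def2-SVP in the gas phase. On the height: the blind forecast of 33.0 kcal/mol for the barrier in electronic energy above the minimum at the reactant end of the path at B3LYP-D3(BJ)/def2-SVP in the gas phase came out 0.5 kcal/mol too high, which counts as a hit.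

And the place of the top along the way? According to the calculation, the transition state comes at 39% of the stretch of the path in which the bonds change. On that question, the blind forecast that the transition state would be central holds: judged by how far the bond changes have come, the transition state is central.

Let us look at the ring of four just past the top, with our eyes on the two bonds at C1. There the calculation finds that at 49% of the stretch of the path in which the bonds change the electronic energy at B3LYP-D3(BJ)/def2-SVP in the gas phase is 29.3 kcal/mol above the minimum at the reactant end of the path, with C1-N7 at 1.77 Å (bond order 0.60), C1-O5 at 1.95 Å (0.26).

How do the two bonds at C1 share the work? For the one, C1-N7 reaches half of its change at 43% of the stretch of the path in which the bonds change; for the other, C1-O5 reaches half of its change at 36% of that stretch. On the sequence: the blind forecast that C1-N7 would change before C1-O5 along the path has the numbers leaning against it: they put C1-O5 ahead, though not by enough on every measure for a firm call.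

On the shape of the profile: the forecast that the path would run in two stages does not hold: the path has a single stage.

What remains is the product end, where we ask how far O5 now stands from C1 and where the energy has settled. The calculation finds that at 100% of the stretch of the path in which the bonds change the electronic energy at B3LYP-D3(BJ)/def2-SVP in the gas phase is -4.3 kcal/mol above the minimum at the reactant end of the path, with C1-N7 at 1.46 Å (bond order 0.91), C1-O5 at 2.49 Å (0.01).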